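Here is what the forecaster looked at: `C[N:2]([C:1](c1cccc(C#N)c1)=[O:3])[SiH:4](C)C>>C/[N:2]=[C:1](\c1cccc(C#N)c1)[O:3][SiH:4](C)C`. The forecaster thought the amide would already be prepared for the move. It reasoned that the lone pair on N2 would be delocalized onto O3. The forecaster expected O3 to be nucleophilic and close to Si4.

I read the drawing myself now. On the left, Si4 is bonded to N2, and C1 is double-bonded to O3. C1 also carries N2 and the aryl ring with its cyano group. N2 carries a methyl group. Si4 carries a hydrogen and two methyl groups. On the right, Si4 is bonded to O3, and N2 is double-bonded to C1. So Si4-O3 forms and Si4-N2 breaks. C1-O3 drops to a single bond. N2-C1 rises to a double bond. I commit to that list and move on.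

As drawn, from left to right, this step is a 1,3-shift of a silyl group from nitrogen to oxygen.

Back to the forecaster's picture of the crossing point. The forecaster reasoned that N2, C1, O3 and Si4 would be tied into one small ring there. The forecaster pictured Si4 bound to both heteroatoms at once. It argued that silicon would accept such hypercoordination readily. The forecaster concluded that neither bond would need to break fully before the other formed. The small groups on silicon should not impede the approach of O3. The forecaster reasoned that the cyano group would make O3 less basic and would raise the barrier slightly. It judged that the tight ring would add to the cost of the crossing. The forecaster expected both silicon distances to be stretched at the saddle point. It expected Si4-N2 to be somewhat longer there than Si4-O3. The forecaster concluded that the saddle point would be central.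

Now the calculation, one item at a time. I start with the breaking bond, where the optimised structure has Si4-N2 at 1.81 Å at the reactant end of the path. Next comes Si4-N2 at 2.02 Å at the transition state. The forecast of 2.03 Å for Si4-N2 was 0.01 Å too long, which counts as a hit.

Now the forming bond, which shows Si4-O3 at 2.00 Å. The forecast of 1.97 Å for Si4-O3 was 0.03 Å too short, which counts as a hit. Then comes Si4-O3 at 1.72 Å at the product end of the path.

Distances are done. How far have the bonds come? By bond order is meant the Wiberg bond order in the IAO basis, by charge the IAO charge, at B3LYP-D3(BJ)/def2-SVP. I find an Si4-O3 bond order of 0.40 at the transition state and an Si4-N2 bond order of 0.47. Around C1 I find an N2-C1 bond order of 1.50 and a C1-O3 bond order of 1.31. Si4-O3 has made 54% of its change in bond order. Si4-N2 has made 40% of its change in bond order. The two forming and breaking bonds have made 47% of their change in bond order on average. The blind forecast that the transition state would be central holds: the saddle point is central.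

What does the path look like between its ends? The path runs in two stages through a single transition state, with no minimum between them.

Energies are what remain. Energies are given in electronic energy at ωB97M-V/def2-TZVP//B3LYP-D3(BJ)/def2-SVP in the gas phase, unless something else is named, and a barrier is counted from the reactant at its lowest located minimum. For the step as a whole I take a reaction energy of 1.9 kcal/mol in electronic energy between the separate, relaxed molecules of the two sides at ωB97M-V/def2-TZVP//B3LYP-D3(BJ)/def2-SVP in the gas phase. How high is the crossing? With the saddle point and the minima on both sides kept as optimised at B3LYP-D3(BJ)/def2-SVP, the barrier in electronic energy above the reactant at its lowest located minimum in the gas phase comes to 15.0 kcal/mol at B3LYP-D3(BJ)/def2-SVP, 14.1 kcal/mol at M06-2X/6-31G(d), 14.8 kcal/mol at M06-2X/def2-TZVP, 13.1 kcal/mol at PBE0-D3(BJ)/def2-TZVP and 13.4 kcal/mol at ωB97M-V/def2-TZVP. The blind forecast of 24.0 kcal/mol for the barrier in electronic energy above the reactant at its lowest located minimum at ωB97M-V/def2-TZVP//B3LYP-D3(BJ)/def2-SVP in the gas phase was 10.6 kcal/mol too high.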